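In `[CH2:8]=[CH:11][CH2:7][O:1][c:2]1[cH:9][cH:6][cH:5]c(-c2ccc(F)cc2)c1` the oxygen O1 sits on ring carbon C2 and carries an allyl chain, C7 next to the oxygen, then C11, then the terminal methylene C8. C9 is the ring carbon next to C2 and bears a hydrogen. The fluorophenyl group stands on the other side of the ring, two carbons from C2, with the fluorine at its outer end.

Which bonds must change to reach `[CH2:7]=[CH:11][CH2:8][C@@H:9]1[CH:6]=[CH:5]C(c2ccc(F)cc2)=C[C:2]1=[O:1]`? O1-C7 breaks and C9-C8 forms. C2-O1 rises to a double bond, and C11-C8 drops to a single bond while C7-C11 rises to a double bond. The saddle point is a chair in which six of the labelled atoms form a ring.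

What would one expect for the energies? The forecaster reasoned that the fluorophenyl group should have only a weak influence on C9. It reasoned that the disruption of the ring's cyclic conjugation at the saddle point should cost energy, and that the barrier would be the usual one for this class. For the reaction energy, the forecaster argued that the new carbonyl group and the new carbon-carbon single bond would compensate for the sacrificed ring, and that conjugation with the aryl group should add some stabilisation to the dienone.

How are the energies counted? Throughout, energies are given in electronic energy at ωB97M-V/def2-TZVP//B3LYP-D3(BJ)/def2-SVP in the gas phase, unless something else is named, and a barrier is counted from the reactant at its lowest located minimum.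

How high is the barrier? For this saddle point the calculation gives a barrier in electronic energy above the reactant at its lowest located minimum at ωB97M-V/def2-TZVP//B3LYP-D3(BJ)/def2-SVP in the gas phase that comes to 40.3 kcal/mol. The blind forecast of 33.0 kcal/mol for the barrier in electronic energy above the reactant at its lowest located minimum at ωB97M-V/def2-TZVP//B3LYP-D3(BJ)/def2-SVP in the gas phase came out 7.3 kcal/mol too low.

Where does the product lie? The dienone stands at a reaction energy of 9.0 kcal/mol in electronic energy between the separate, relaxed molecules of the two sides at ωB97M-V/def2-TZVP//B3LYP-D3(BJ)/def2-SVP in the gas phase. On this quantity, the blind forecast of -4.0 kcal/mol for the reaction energy in electronic energy between the separate, relaxed molecules of the two sides at ωB97M-V/def2-TZVP//B3LYP-D3(BJ)/def2-SVP in the gas phase came out 13.0 kcal/mol too low.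

What does another starting point give? Following the path back from the saddle point leads to a barrier in electronic energy above the minimum at the reactant end of the path at ωB97M-V/def2-TZVP//B3LYP-D3(BJ)/def2-SVP in the gas phase that comes to 39.8 kcal/mol.

What do other levels make of the same geometries? Side by side, the barrier in electronic energy above the reactant at its lowest located minimum in the gas phase, always with the saddle point and the minima on both sides as optimised at B3LYP-D3(BJ)/def2-SVP, comes to 34.5 kcal/mol at B3LYP-D3(BJ)/def2-SVP, 41.8 kcal/mol at M06-2X/6-31G(d), 35.7 kcal/mol at PBE0-D3(BJ)/def2-TZVP, 40.4 kcal/mol at ωB97X-D/def2-TZVP and 40.3 kcal/mol at ωB97M-V/def2-TZVP. As for one of the shifts, set against B3LYP-D3(BJ)/def2-SVP, M06-2X/6-31G(d)//B3LYP-D3(BJ)/def2-SVP raises the barrier, counted from the reactant at its lowest located minimum, by 7.3 kcal/mol, both in electronic energy in the gas phase.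

What does a medium do? For the polar medium, going from the gas phase to the SMD (solvation model based on density) continuum model of acetonitrile at B3LYP-D3(BJ)/def2-SVP, in electronic energy, lowers the barrier, counted from the reactant at its lowest located minimum, by 1.2 kcal/mol. For the other one, going from the gas phase to the SMD (solvation model based on density) continuum model of toluene at B3LYP-D3(BJ)/def2-SVP, in electronic energy, moves the barrier, counted from the reactant at its lowest located minimum, by 0.7 kcal/mol, which counts as about the same.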